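`CC(C)C[S:4]C.C[C:7](=[O:3])[O:8][OH:5]`

S4 carries two groups: a methyl group and an isobutyl group, attached through its methylene end. In the other molecule, C7 bears a methyl group and the doubly bonded O3, and it is joined by a single bond to O8. O8 is joined to O5, and O5 holds H5. The step as drawn is `CC(C)C[S:4]C.C[C:7](=[O:3])[O:8][OH:5]>>CC(C)C[S@@:4](C)=[O:5].C[C:7]([OH:3])=[O:8]`.

Which bonds must change between the two sides? On the right, S4 is bonded to O5, so S4-O5 forms. O5 parts from both of its old neighbours: O5-O8 breaks and O5-H5 breaks. The former H5 now sits on O3, where H5-O3 forms. That makes two bonds that form and two that break. At C7 the drawn double bond changes partner: C7-O3 drops to a single bond and O8-C7 rises to a double bond.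

What sort of step is this?

The step drawn here, read from left to right, is an oxidation of a sulfide or thiophene at sulfur by a peracid. The barrier is computed for the neutral sulfide and the neutral peracid in the gas phase, so it gives no rate, and this step alone does not show how a sulfide compares with its sulfoxide.

Where does the saddle point come from? The saddle point and the minima on both sides were optimised at B3LYP-D3(BJ)/def2-SVP in the gas phase, and every other level here is a single point on those geometries. Energies are given in electronic energy at B3LYP-D3(BJ)/def2-SVP in the gas phase and a barrier is counted from the separated molecules, unless something else is named. Two things stay open: what each other level does to the barrier of this one saddle point, and how high the barrier stands at each.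

What does a change of basis set alone do to the barrier? In electronic energy in the gas phase, the change from B3LYP-D3(BJ)/def2-SVP to B3LYP-D3(BJ)/6-31G(d)//B3LYP-D3(BJ)/def2-SVP moves the barrier, counted from the separated molecules, by 0.2 kcal/mol: the two values count as about the same.

What does a change of functional on the same basis set do? In electronic energy in the gas phase, the change from B3LYP-D3(BJ)/def2-SVP to ωB97X-D/def2-SVP//B3LYP-D3(BJ)/def2-SVP raises the barrier, counted from the separated molecules, by 10.5 kcal/mol.

And a change of both at once? In electronic energy in the gas phase, the change from B3LYP-D3(BJ)/def2-SVP to ωB97X-D/6-311+G(d,p)//B3LYP-D3(BJ)/def2-SVP raises the barrier, counted from the separated molecules, by 7.6 kcal/mol.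

With the shifts told, how high is the barrier itself? The saddle point carries a 4.5 kcal/mol barrier at B3LYP-D3(BJ)/def2-SVP in the gas phase, in electronic energy, above the separated molecules. The change of basis set alone brings a 4.7 kcal/mol barrier at B3LYP-D3(BJ)/6-31G(d)//B3LYP-D3(BJ)/def2-SVP in the gas phase, in electronic energy, above the separated molecules. The change of functional brings a 15.0 kcal/mol barrier at ωB97X-D/def2-SVP//B3LYP-D3(BJ)/def2-SVP in the gas phase, in electronic energy, above the separated molecules. The change of both brings a 12.1 kcal/mol barrier at ωB97X-D/6-311+G(d,p)//B3LYP-D3(BJ)/def2-SVP in the gas phase, in electronic energy, above the separated molecules.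

What lies between the two sides of the step, in the same order of levels? The calculation gives a reaction energy of -30.7 kcal/mol at B3LYP-D3(BJ)/def2-SVP in the gas phase, in electronic energy, between the separate, relaxed molecules of the two sides. The change of basis set alone brings a reaction energy of -30.9 kcal/mol at B3LYP-D3(BJ)/6-31G(d)//B3LYP-D3(BJ)/def2-SVP in the gas phase, in electronic energy, between the separate, relaxed molecules of the two sides. The change of functional brings a reaction energy of -30.7 kcal/mol at ωB97X-D/def2-SVP//B3LYP-D3(BJ)/def2-SVP in the gas phase, in electronic energy, between the separate, relaxed molecules of the two sides. The change of both brings a reaction energy of -34.7 kcal/mol at ωB97X-D/6-311+G(d,p)//B3LYP-D3(BJ)/def2-SVP in the gas phase, in electronic energy, between the separate, relaxed molecules of the two sides. Outside that comparison, ωB97M-V/def2-TZVP, which benchmarks usually find more accurate, gives this step a reaction energy of -44.6 kcal/mol on the same geometries.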